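The bonds to make and break can be read off `C[C:7]1=[C:4](c2ccccc2F)[C@H:3]2CC[C@@H:6]1[C:2]2=[O:8]>>C[C:7]1=[CH:6]CC[CH:3]=[C:4]1c1ccccc1F.[C-:2]#[O+:8]`: C3-C2 and C6-C2 break, C2 leaves with its oxygen O8 as carbon monoxide, and no bond forms between atoms that were apart. The starting material is a ketone whose carbonyl carbon C2 is joined to two ring carbons, C3 and C6, and carries no other group besides O8. C3 and C6 each bear one hydrogen. They are linked to each other along two routes: on one side through two methylene groups, on the other through C4 and C7, the two carbons of the double bond. C7 bears a methyl group. C4 bears a phenyl ring with a single fluorine, placed on the ring carbon next to the one bonded to C4. Neither methylene group carries a substituent. In the diene product, C3-C4 rises to a double bond, C7-C6 rises to a double bond, and C4-C7 drops to a single bond; in the carbon monoxide, C2-O8 rises to a triple bond. C3 and C6 are now alkene carbons, each with its one hydrogen and a double bond in place of the link to C2. The carbon monoxide is drawn with a formal minus charge on C2 and a formal plus charge on O8. For this reaction's class there is a card (the numbers of one class's reactions, counted together), made from 33 reactions that we computed ourselves; as drawn, each is a cheletropic loss of carbon monoxide from a cyclic ketone to a diene; these reactions all start from a 7-norbornenone with groups on both carbons of the double bond; their size: 15 to 19 non-hydrogen atoms in all. Energies are electronic energies at ωB97M-V/def2-TZVP//B3LYP-D3(BJ)/def2-SVP in the gas phase; a barrier counts from the minimum at the reactant end of the path. 38.1 kcal/mol is the card's median barrier, and 35.6 kcal/mol to 39.3 kcal/mol holds eight of ten of its barriers. Estimating each member by the median of all the others gives a mean absolute error of 1.2 kcal/mol, and 82% of the members come out within two kcal/mol. For this reaction the estimate, the median of the other members, is 38.1 kcal/mol. The calculation on this reaction itself puts the barrier at 39.3 kcal/mol. Among the card's barriers this one lies at the upper edge of the span that holds eight of ten, within 0.1 kcal/mol of that end. Estimate and calculation lie 1.2 kcal/mol apart, the estimate too low; on the mean the card errs by 1.2 kcal/mol, so this miss is about as large. For the two breaking bonds the card keeps two counts: one of the shorter and one of the longer in each reaction; at the saddle point, the shorter breaking bond (C3-C2 here) spans 1.96 Å to 2.10 Å over the card's middle eight tenths, is estimated at 2.05 Å and calculated at 2.04 Å; the longer breaking bond (C6-C2 here) spans 2.11 Å to 2.27 Å over the card's middle eight tenths, is estimated at 2.15 Å and calculated at 2.16 Å.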